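`[CH:1]#[N+:2][O-:8].CO[C:3]1=[CH:9]CCCC1=O`

As drawn, the alkene carbon C3 of `CO[C:3]1=[CH:9]CCCC1=O` carries a methoxy group and is bonded directly to the carbonyl carbon of the ring, whereas its double-bond partner C9 carries a hydrogen and is bonded to a ring methylene. The ring of this molecule has six atoms: C3, C9, three methylene carbons and the carbonyl carbon, so it is a cyclohexenone with the methoxy group on the double-bond carbon beside the carbonyl carbon. The other molecule, `[CH:1]#[N+:2][O-:8]`, is formonitrile oxide, a chain of three heavy atoms. Its carbon C1 bears a hydrogen as its one substituent, N2 carries a formal positive charge, and the terminal O8 carries a formal negative charge.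

The two ends of this chain attach across the alkene of the ring. C1-C9 forms at the carbon end, and O8-C3 forms at the oxygen end, which places O8 on the carbon bearing the methoxy group. C9-C3 drops to a single bond. C1-N2, drawn as a triple bond in the reactant, drops to a double bond. The formal charges are absent from the drawn product, `CO[C@:3]12C(=O)CCC[C@H:9]1[CH:1]=[N:2][O:8]2`.

That product is a fused bicycle. Its new ring has five atoms, C3, C9, C1, N2 and O8, and shares the C9-C3 bond with the six-membered ring. The methoxy group remains on C3, which also holds O8, C9 and the carbonyl carbon and therefore bears no hydrogen. The ketone remains in the six-membered ring, directly beside C3. C9 keeps its hydrogen and its ring methylene, and C1 keeps its hydrogen. The drawing assigns a defined configuration to both C3 and C9.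

51 reactions that we have computed ourselves make up a card of this reaction's class: each, as drawn, a 1,3-dipolar cycloaddition of a nitrile oxide to an alkene, each with a path that joins its two ends; all of them pair a nitrile oxide with a cyclic enone, and vary in the group on the nitrile oxide's carbon and in the group on the double-bond carbon beside the carbonyl carbon of the cyclohexenone. A barrier counts from the separated molecules; all energies are electronic, at ωB97M-V/def2-TZVP//B3LYP-D3(BJ)/def2-SVP in the gas phase. From 8.6 kcal/mol to 14.5 kcal/mol run the middle eight tenths of the card's barriers; the median of all is 12.2 kcal/mol. Tried on its own members, each left out in turn, the median of the others misses the calculated barrier by 2.0 kcal/mol on the mean; 57% of these estimates lie within two kcal/mol. The card's estimate for this reaction, made without it, comes to 12.2 kcal/mol. Its calculated barrier is 12.2 kcal/mol. This barrier lies inside the span in which eight of ten of the card's barriers lie. The estimate came out exactly right, to the tenth; the card's mean error is 2.0 kcal/mol. At the saddle point, C1-C9: between 2.12 Å and 2.28 Å in eight of ten of the card's reactions, 2.21 Å by the card's estimate, 2.20 Å in the calculation; O8-C3: between 2.20 Å and 2.56 Å in eight of ten of the card's reactions, 2.31 Å by the card's estimate, 2.66 Å in the calculation. Judged by how far the bond changes have come, the transition state is early.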